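Let us put the step on the board: `o1c(C(Nc2n[c:8]3[n:3]c(=O)cc(n3s2)C)=O)ccc1-c1ccc(cc1)[N+](=O)[O-].[CH3:1][Br:9]>>o1c(-c2ccc(cc2)[N+]([O-])=O)ccc1C(=O)Nc1n[c:8]2n(c(C)cc(=O)[n+:3]2[CH3:1])s1.[Br-:9]`. Two bonds have to change as drawn: N3-C1 forms and C1-Br9 breaks. C1 is the methyl carbon of the bromomethane, and N3 is the ring nitrogen of the substrate, bonded to C8 and to the ring carbon that bears the oxygen. On the right, N3 carries the methyl group and a positive formal charge, and bromine stands alone as bromide. As drawn, the step is a substitution of halide by a pyridine-type nitrogen.

Between those two sides lies a saddle point, and we want to know how high it stands. But what do we mean by the barrier here? Which kind of energy do we quote, and which zero do we count from?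

Before any number, we agree on terms: energies are gas-phase electronic energy, measured from the separate molecules, unless said otherwise. The coordinates and energies rest on the neural network potential OrbMol v2.

We begin with the bare figure. The step faces a 24.7 kcal/mol barrier above the separate molecules, in electronic energy. A single initial conformer underlies the barrier.

Next we move along the kinds of energy, as far as we have them, and here that takes us to free energy. The low modes need a word: under the treatment after Grimme, each vibration's entropy lies between that of a harmonic oscillator and that of a free rotor, the softer the vibration the closer to the rotor, while zero-point energy and enthalpy stay harmonic. Free energy (low modes treated after Grimme, at 298 K and 1 atm) in place of electronic energy lifts the barrier from the separated molecules by 12.6 kcal/mol. The same saddle point now shows a 37.3 kcal/mol barrier above the separate molecules, in free energy.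

Now our second question, the zero. Two partners give us two candidates: the substrate and the bromomethane apart from each other, or the pair of them held at the reactant side, a minimum in its own right. The electronic barrier is 4.8 kcal/mol higher from the complex of the two partners than from the separated molecules. The board now carries a 29.5 kcal/mol barrier above the complex of both partners, in electronic energy. Beside it we write a 31.8 kcal/mol barrier above the two partners' complex, in free energy. The potential was trained to match ωB97M-V/def2-TZVPD.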